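`COC[C:8](=[CH2:5])[CH2:3][O:2][C:6](SC)=[S:9]>>COC[C:8]([CH2:5][S:9][C:6](SC)=[O:2])=[CH2:3]`

`CS[C:6]([O:2][CH2:3][C:8](OC(C)=O)=[CH2:5])=[S:9]>>CS[C:6](=[O:2])[S:9][CH2:5][C:8](OC(C)=O)=[CH2:3]`

As drawn, from left to right, either reaction is a [3,3] rearrangement of an O-allylic thiono compound to the S-allylic thiolo compound, drawn as one step.

The single change between the two structures is the group on C8. In the methoxymethyl member, C8 carries a methylene carbon that bears a methoxy oxygen; in the acetoxy member, C8 carries an oxygen that bears an acetyl group. Everything else in the two reactants is the same. A terminal methylene, C5, is double-bonded to C8, and C8 is joined to C3, a methylene carbon bound to O2. O2 is bound to C6, and C6 has a double bond to the sulfur S9 and also carries a methylthio group. In both reactions S9-C5 forms and O2-C3 breaks. In the same step C6-O2 rises to a double bond, S9-C6 drops to a single bond, C3-C8 rises to a double bond and C8-C5 drops to a single bond. The changed group therefore sits on the middle carbon of the allyl unit: C8 is next to C5 and C3, the two carbons whose bonds to the heteroatoms form and break. In each product C3 is the terminal methylene, C5 holds S9, and C6 is a carbonyl carbon bearing O2, S9 and the methylthio group.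

The two barriers have the same kind of zero: the reactant at its lowest located minimum; the kind of energy and the medium stay the same throughout: electronic energy, in the gas phase; a gap is called only where it is larger than 1.0 kcal/mol; the energies at both levels rest on the geometries optimised at B3LYP-D3(BJ)/def2-SVP.

At M06-2X/def2-TZVP the barrier is 32.5 kcal/mol for the methoxymethyl member and 33.8 kcal/mol for the acetoxy member: the methoxymethyl member has the lower barrier, by 1.3 kcal/mol.

At ωB97M-V/def2-TZVP one finds a barrier of 31.3 kcal/mol for the methoxymethyl member and of 32.9 kcal/mol for the acetoxy member: the two lie 1.6 kcal/mol apart, and the methoxymethyl member has the lower barrier.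

Between M06-2X/def2-TZVP and ωB97M-V/def2-TZVP the two barriers move by -1.2 kcal/mol (the methoxymethyl member) and -0.9 kcal/mol (the acetoxy member); taken as the acetoxy member's barrier less the methoxymethyl member's, the gap is +1.3 kcal/mol at M06-2X/def2-TZVP and +1.6 kcal/mol at ωB97M-V/def2-TZVP, a move of 0.3 kcal/mol.

Across 143 counted pairs of 121 reactions in this class, a single barrier moves by a median of 1.2 kcal/mol, the gap of a pair by a median of 0.2 kcal/mol, signs left aside; eight of ten gaps stay within 0.4 kcal/mol; where the gap is called at M06-2X/def2-TZVP, in 80 pairs, the order holds at ωB97M-V/def2-TZVP in 73, turns in none and is too close to call in 7; this pair is among those counted.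

Turning to a further pair of the class, carry the gap over from M06-2X/def2-TZVP to ωB97M-V/def2-TZVP unchanged and allow 0.4 kcal/mol, which covers eight cases of ten; against a gap's 0.2 kcal/mol, a barrier's own median move is 1.2 kcal/mol: twice as much or more; none of these numbers says how accurate either level is.

With 0.3 kcal/mol, the move of this pair's gap lies within the allowance of 0.4 kcal/mol; and the order stands: the lower barrier is the methoxymethyl member's at M06-2X/def2-TZVP and at ωB97M-V/def2-TZVP.

How often such an estimate holds was counted on some computed cases of the class; for further cases it may hold less often.

Each member's transition state is a boat; the chair paths are not compared here.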